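In `N#CC[N:2]=[N+:7]=[N-:4].c1coc(C[C:3]#[CH:5])n1>>N#CC[n:2]1[n:7][n:4][cH:5][c:3]1Cc1ncco1`, N2 is the azide nitrogen that carries a cyanomethyl group, a methylene carbon bearing a cyano group, and C3 is the inner alkyne carbon that carries a methylene carbon bearing an oxazole ring. The azide is a chain of three nitrogens, N2, N7 and N4, drawn with a positive formal charge on N7 and a negative formal charge on the terminal N4. The other molecule is a terminal alkyne: C3 and C5 are joined by a triple bond, and C5 bears a hydrogen atom. Its oxazole ring has five atoms, one oxygen and one nitrogen among them, and the methylene carbon is attached to the ring carbon that stands between these two heteroatoms. The two ends of the azide chain add across the triple bond: N2-C3 forms and N4-C5 forms, and no bond breaks as drawn. The product holds a new triazole ring of five atoms, in which N2 and C3 are neighbours that each bear their substituent and C5 bears a ring hydrogen. We have computed 52 reactions of this reaction's class ourselves and counted them into a card (the numbers of one class's reactions, counted together); as drawn, each of them is a 1,3-dipolar cycloaddition of an azide to an alkyne; these reactions all pair an azide with a terminal alkyne; of each the card counts the path that bonds the substituted carbon of the alkyne to the substituted nitrogen of the azide. The card's reactions differ from one another in the group on the azide's nitrogen and the group on the methylene carbon beside a terminal triple bond; in all else that is drawn they are alike. Electronic energies throughout, at ωB97M-V/def2-TZVP//B3LYP-D3(BJ)/def2-SVP in the gas phase; barriers are measured from the separated molecules. The barriers on the card centre on a median of 18.0 kcal/mol and, for eight of ten, stay between 16.4 kcal/mol and 19.3 kcal/mol. The card checks itself: one member is left out and estimated by the median of the rest, and so each in turn; the mean miss is 1.1 kcal/mol, and for 88% of the members the estimate comes within two kcal/mol. The other members' median gives this reaction 18.0 kcal/mol. Computed for this reaction itself, the barrier is 15.4 kcal/mol. That lies under the lower end of the span of the card's middle eight tenths. The estimate missed by 2.6 kcal/mol, too high; that is larger than the card's mean error of 1.1 kcal/mol. At the saddle point, for N2-C3 the card's middle eight tenths run from 2.20 Å to 2.25 Å, the card's estimate is 2.23 Å, the calculated length 2.22 Å; for N4-C5 the card's middle eight tenths run from 2.10 Å to 2.16 Å, the card's estimate is 2.12 Å, the calculated length 2.15 Å. N2-C3 is the longer of the two forming bonds in the card's estimate and in the calculation alike.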